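The groups on the reacting atoms can be read straight off the drawing: `C=[C:4](C)[C:3](C)(O)[C-:9]=[NH2+:1]>>C=[C:4](C)/[C:9]([NH2:1])=[C:3](/C)O`. A class here gathers steps in which the same bonds change; in this step a carbon-carbon bond forms, a carbon-carbon bond breaks, a carbon-carbon single bond becomes a double bond and a carbon-nitrogen double bond becomes a single bond; its fellow members are steps that start from one molecule, from a public data set, recomputed here. Membership goes by the changing bonds and by which of them share an atom, not by what else the molecule bears; the largest member has 10 non-hydrogen atoms. C3 is a saturated carbon with four substituents: a methyl group, a hydroxyl group, C4 and C9. C4 is the inner alkene carbon of an isopropenyl group, so it bears a methyl group and a double bond to a terminal methylene, and its remaining bond goes to C3. C9 has no hydrogen: it is bonded to C3 and, by a double bond, to N1, and it carries the formal negative charge. N1 bears two hydrogens and the formal positive charge, so the reactant is neutral overall, with its two charges on neighbouring atoms. The isopropenyl group shifts from C3 to the neighbouring C9: the C3-C4 bond breaks and the C9-C4 bond forms, in the same step. At the saddle point C3, C4 and C9 make up a ring of three atoms, with N1 outside it. C9-N1 drops to a single bond and C9-C3 rises to a double bond. The product has no formal charges: C9 now bears the isopropenyl group and an amino group, and its new double bond goes to C3, which bears the methyl and hydroxyl groups. Electronic energies in the gas phase, barriers from the minimum at the reactant end of the path; both levels on geometries from B3LYP-D3(BJ)/def2-SVP. Between B3LYP-D3(BJ)/def2-SVP and ωB97M-V/def2-TZVP this step's barrier moves by +2.7 kcal/mol: from 28.0 kcal/mol to 30.7 kcal/mol. That move has a median of +3.5 kcal/mol in its class (137 steps computed alike) and runs from +1.8 kcal/mol to +5.4 kcal/mol in eight of ten: this step lies inside that span. The barrier at B3LYP-D3(BJ)/def2-SVP with the class's median added came within 1.9 kcal/mol of the barrier at ωB97M-V/def2-TZVP in eight of ten or more of these steps: allow for as much on a next step of the class. On this step itself the barrier at B3LYP-D3(BJ)/def2-SVP lies 2.7 kcal/mol from the one at ωB97M-V/def2-TZVP; the median added brings it to 31.5 kcal/mol, 0.8 kcal/mol away: within the allowance. This step is itself among the 137 steps counted.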